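The forecaster had the drawn structures of both reactants and of the product, the list of bonds that change, and the method to be used. It had no computed energy, no geometry and no charge to lean on. The full reaction is `N#C[C:9]#[N+:7][O-:3].CO[C:4]1=[CH:1]CCCC1=O>>CO[C@:4]12C(=O)CCC[C@H:1]1[O:3][N:7]=[C:9]2C#N`. To fix the names, partner A is `N#C[C:9]#[N+:7][O-:3]`, which bears O3, N7 and C9, and partner B is `CO[C:4]1=[CH:1]CCCC1=O`, which bears C1 and C4.

What the drawings show is simple enough. The three-atom unit C9, N7, O3 of partner A meets the ring double bond C4-C1 of partner B. C9-C4 forms and O3-C1 forms, and no bond breaks. The product carries a new five-membered ring fused to the six-membered ring that was already there. C4 bears the methoxy group and sits next to the ketone carbon. C1 bears a hydrogen. C9 bears a cyano group.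

From this the forecaster reasoned its way to a barrier. It thought that the cyano group on C9 would make partner A a strong taker of electrons, so that the double bond of partner B should mainly donate into it. The forecaster argued that such a dipole should react easily. It also expected the fully substituted carbon growing at C4 to cost something, and it expected the two effects to offset each other. On the geometry, the forecaster pictured the ketone leaving C4 as the richer end of the double bond (probably a mistake, since the methoxy group should make C1 the richer end), and from this it reasoned that C4 should pair with C9. It expected the carbon-carbon contact to be the tighter of the two at the saddle point, and it expected the carbon-oxygen contact to be the longer one. On the position of the saddle point, the forecaster reasoned that both distances should be some way from their final values yet already drawn in, and it concluded that the transition state would be central.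

Now to the optimised saddle point, where the reacting atoms form a ring of five. The carbon-carbon contact comes out as C9-C4 measuring 2.35 Å at the transition state. The forecast of 2.15 Å for C9-C4 was 0.20 Å too short. For scale, the finished bond is C9-C4 measuring 1.53 Å at the product end of the path. The other new contact is O3-C1 measuring 2.21 Å at the transition state. On that distance, the forecast of 2.35 Å for O3-C1 was 0.14 Å too long, which counts as a hit. But the guess that the carbon-carbon contact would be the tighter of the two does not hold: O3-C1 is the shorter at the saddle point. In the finished ring the calculation has O3-C1 measuring 1.46 Å at the product end of the path.

Lengths are one gauge of how far things have gone, and bond orders are another. A word on definitions: bond orders are Wiberg bond orders in the IAO basis and charges are IAO charges, at B3LYP-D3(BJ)/def2-SVP. By that gauge, C9-C4 has made 24% of its change in bond order at the transition state, and O3-C1 has made 28% of its change in bond order. As for the pair, O3-C1 and C9-C4 are about equally far along at the transition state. The old double bond of partner B appears as C4-C1 with a bond order of 1.43 at the transition state. Where does this place the saddle point along the path? The blind forecast that the transition state would be central does not hold: the saddle point is early.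

The electron flow between the two molecules can also be read from the calculation: partner A has taken up 0.16 e of charge at the transition state. The frontier orbitals give the background to this, since the gap from the HOMO of partner B to the LUMO of partner A at B3LYP-D3(BJ)/def2-SVP, 4.1 eV, is smaller than the gap from the HOMO of partner A to the LUMO of partner B at B3LYP-D3(BJ)/def2-SVP, 6.9 eV.

That leaves the energies, and a convention for them: energies are given in electronic energy at ωB97M-V/def2-TZVP//B3LYP-D3(BJ)/def2-SVP in the gas phase, unless something else is named, and a barrier is counted from the complex of the two partners. The cost of reaching the saddle point can be split between the two molecules, and the 23.4 kcal/mol of electronic energy to distort partner A, the 6.1 kcal/mol of electronic energy to distort partner B and the electronic interaction energy of -19.2 kcal/mol between them add up to the barrier of 10.3 kcal/mol in electronic energy above the separated molecules at B3LYP-D3(BJ)/def2-SVP in the gas phase. The whole step ends with a reaction energy of -41.5 kcal/mol in electronic energy between the minima at the two ends of the path at ωB97M-V/def2-TZVP//B3LYP-D3(BJ)/def2-SVP in the gas phase. The climb from the complex comes out as an 18.9 kcal/mol barrier in electronic energy above the complex of the two partners at ωB97M-V/def2-TZVP//B3LYP-D3(BJ)/def2-SVP in the gas phase. Against this number, the blind forecast of 14.0 kcal/mol for the barrier in electronic energy above the complex of the two partners at ωB97M-V/def2-TZVP//B3LYP-D3(BJ)/def2-SVP in the gas phase was 4.9 kcal/mol too low.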